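Question: for the step `COC(=O)[C:9](C(C)=O)=[N+:4]=[N-:3].c1coc([C:8]#[CH:1])c1>>COC(=O)[C@:9]1(C(C)=O)[N:4]=[N:3][C:8](c2ccco2)=[CH:1]1`, how high is the barrier at each of three levels of theory, and how far apart do those numbers lie?

Answer: two bonds have to be made, C9-C1 and N3-C8. No bond in the drawing breaks outright, but C9-N4 drops to a single bond and C1-C8 drops to a double bond. C9 is the diazo carbon: it carries the methyl ester group and the acetyl group, and N4 and N3 stand on it in a row. C1 and C8 are the two alkyne carbons: C1 bears the hydrogen, and C8 bears the furan ring. Closing the two new bonds joins C9, N4, N3, C8 and C1 into a ring of five atoms in the drawn product, and C9 then has four neighbours, none of them hydrogen.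

As drawn, from left to right, this step is a 1,3-dipolar cycloaddition of a diazo compound to an alkyne.

The saddle point and the minima on both sides were optimised at B3LYP-D3(BJ)/def2-SVP in the gas phase. At the saddle point the reacting atoms form a ring of five atoms. Two further levels, M06-2X/6-31G(d) and PBE0-D3(BJ)/def2-SVP, enter as single points on those same structures. What barrier does each level assign to this step, what does each assign to the reaction energy, and how far apart are the barriers?

Take the barrier to begin with. Unless something else is named, barriers are counted from the separated molecules and given in electronic energy, in the gas phase, at B3LYP-D3(BJ)/def2-SVP. The optimising level itself places the step at an 18.4 kcal/mol barrier above the separated molecules, in electronic energy at B3LYP-D3(BJ)/def2-SVP in the gas phase. The first single point on these structures yields a 21.4 kcal/mol barrier above the separated molecules, in electronic energy at M06-2X/6-31G(d)//B3LYP-D3(BJ)/def2-SVP in the gas phase. The remaining single point returns a 17.7 kcal/mol barrier above the separated molecules, in electronic energy at PBE0-D3(BJ)/def2-SVP//B3LYP-D3(BJ)/def2-SVP in the gas phase.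

Now the reaction energies, from the two reactants to the ring. The optimising level assigns the step a reaction energy of -40.7 kcal/mol between the separate, relaxed molecules of the two sides, in electronic energy at B3LYP-D3(BJ)/def2-SVP in the gas phase. The first single point comes out at a reaction energy of -44.4 kcal/mol between the separate, relaxed molecules of the two sides, in electronic energy at M06-2X/6-31G(d)//B3LYP-D3(BJ)/def2-SVP in the gas phase. The other one arrives at a reaction energy of -49.0 kcal/mol between the separate, relaxed molecules of the two sides, in electronic energy at PBE0-D3(BJ)/def2-SVP//B3LYP-D3(BJ)/def2-SVP in the gas phase.

How far does each single point stand from the barrier of the optimising level? With B3LYP-D3(BJ)/def2-SVP as the reference, M06-2X/6-31G(d)//B3LYP-D3(BJ)/def2-SVP gives a barrier, counted from the separated molecules, that is 3.0 kcal/mol higher, in electronic energy in the gas phase. For the other single point, with B3LYP-D3(BJ)/def2-SVP as the reference, PBE0-D3(BJ)/def2-SVP//B3LYP-D3(BJ)/def2-SVP moves the barrier, counted from the separated molecules, by no more than 0.7 kcal/mol, in electronic energy in the gas phase: the two values count as about the same.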